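On the left of `[BH3-:9][NH3+:4].N#Cc1cccc(C[CH:8]=[O:2])c1>>[BH2:9][NH2:4].N#Cc1cccc(C[CH2:8][OH:2])c1`, B9 carries two hydrogens besides H9 and is bonded to N4, which carries two hydrogens besides H4. The formal charges are drawn as minus on B9 and plus on N4. In the other partner, C8 is double-bonded to O2 and also carries one hydrogen and a methylene group. That methylene group links C8 to a benzene ring, and a cyano group stands on the ring in the meta position to the side chain. The methylene group separates C8 from the ring, so the ring is bonded to no reacting atom. The reacting atoms of one partner are neighbours, B9 and N4, and so are those of the other, C8 and O2.

Which hydrogens change places? H9 stands on B9 on the left and on C8 on the right, so B9-H9 breaks and H9-C8 forms. H4 stands on N4 on the left and on O2 on the right, so H4-N4 breaks and H4-O2 forms. Two bonds break and two form, all in the same step. The boron partner gives up two hydrogens and the other partner takes up both.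

What becomes of the aldehyde group? C8-O2 drops to a single bond. C8 ends up with two hydrogens, the methylene group and O2, and O2 carries the former H4, so the aldehyde group has become a primary alcohol group. The ring and the cyano group appear unchanged on the right.

What remains of the boron partner? On the right, B9 and N4 each carry two hydrogens, and neither bears a formal charge. B9-N4 is drawn as a single line on both sides.

How high is the climb to the saddle point of this step?

Each number in a solvent rests on single points at the gas-phase geometries, in electronic energy at B3LYP-D3(BJ)/def2-SVP, and is set against the gas phase; the barrier is counted from the complex of the two partners; up to 0.5 kcal/mol counts as about the same. The calculation finds a barrier of 8.4 kcal/mol in the gas phase. The conductor-like model raises the barrier by 4.2 kcal/mol in acetonitrile and raises it by 2.3 kcal/mol in toluene. SMD raises the barrier by 6.0 kcal/mol in acetonitrile and raises it by 2.7 kcal/mol in toluene. Between the conductor-like model and SMD the barrier differs most for acetonitrile: by 1.8 kcal/mol, SMD's being the higher.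

Charges are IAO charges. As drawn, the named atoms are B9 and N4 of the boron partner, H4 and H9 on them, and C8 and O2 of the other partner; H4-O2 and H9-C8 form, H4-N4 and B9-H9 break, and C8-O2 drops to a single bond. The named atoms bear 0.12 e less charge, whatever its sign, at the transition state than at the reactant end of the path. Of every 100 of the 7,221 steps computed alike whose named atoms bear over 0.10 e less charge, signs aside, at the transition state, acetonitrile in the conductor-like model lowers the barrier in 31, leaves it about the same in 37 and raises it in 32: this step is one of the 32 with the higher barrier; in SMD acetonitrile raises this step's barrier.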